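`COC(=O)[CH2:9][CH2:5][O:7][CH:8]=[O:2]`

I start with the ring of six reacting atoms: C9, H9, O2, C8, O7, C5. I trace it on `COC(=O)[CH2:9][CH2:5][O:7][CH:8]=[O:2]`. C9 carries H9 and sits next to the methyl ester group. C9 is joined to C5. C5 is joined to O7, the single-bonded oxygen of the formate group. O7 is joined to C8, and C8 bears the carbonyl oxygen O2. The ring closes when O2 reaches H9. At the saddle point, the carbonyl group of the methyl ester is s-cis to the forming C9-C5 double bond.

Now I go through the bonds one by one. H9-O2 forms. H9-C9 breaks. C5-O7 breaks. C9-C5 rises to a double bond. O7-C8 rises to a double bond. C8-O2 drops to a single bond. I check the fragments that remain. One is the acrylate `C=CC(=O)OC`. The other is formic acid, `O=CO`. The whole step is `COC(=O)[CH2:9][CH2:5][O:7][CH:8]=[O:2]>>COC(=O)[CH:9]=[CH2:5].[O:7]=[CH:8][OH:2]`.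

What stays open? How high is the saddle point above the reactant? And how does that height change when the same geometries are taken to other levels of theory?

I need a convention before any number: energies are given in electronic energy at ωB97M-V/def2-TZVP//B3LYP-D3(BJ)/def2-SVP in the gas phase, unless something else is named, and a barrier is counted from the reactant at its lowest located minimum. I commit to that. The calculation then finds a barrier of 45.1 kcal/mol in electronic energy above the reactant at its lowest located minimum at ωB97M-V/def2-TZVP//B3LYP-D3(BJ)/def2-SVP in the gas phase.

That is one answer for this saddle point. Next I keep the geometries and put the levels side by side: on the geometries optimised at B3LYP-D3(BJ)/def2-SVP, the saddle point's and those of the minima on both sides, the barrier in electronic energy above the reactant at its lowest located minimum in the gas phase comes to 42.0 kcal/mol at B3LYP-D3(BJ)/def2-SVP, 44.8 kcal/mol at B3LYP-D3(BJ)/6-31G(d), 46.7 kcal/mol at M06-2X/def2-TZVP, 41.7 kcal/mol at PBE0-D3(BJ)/def2-TZVP and 45.1 kcal/mol at ωB97M-V/def2-TZVP.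

Now I take the shifts against the level of the geometry itself, one at a time. With the other small basis, in electronic energy in the gas phase, the change from B3LYP-D3(BJ)/def2-SVP to B3LYP-D3(BJ)/6-31G(d)//B3LYP-D3(BJ)/def2-SVP raises the barrier, counted from the reactant at its lowest located minimum, by 2.9 kcal/mol. With the next functional, in electronic energy in the gas phase, the change from B3LYP-D3(BJ)/def2-SVP to M06-2X/def2-TZVP//B3LYP-D3(BJ)/def2-SVP raises the barrier, counted from the reactant at its lowest located minimum, by 4.7 kcal/mol. For the remaining one, in electronic energy in the gas phase, the change from B3LYP-D3(BJ)/def2-SVP to PBE0-D3(BJ)/def2-TZVP//B3LYP-D3(BJ)/def2-SVP moves the barrier, counted from the reactant at its lowest located minimum, by 0.3 kcal/mol, which counts as about the same.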